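A: On seeing `c1c(ccc(NC(c2c(N3CCCC3)ccc(c2)[C:4]#[CH:8])=O)c1)CNC(OCc1cccnc1)=O.[N:6](=[N+:7]=[N-:5])C1CCCCC1>>O=C(OCc1cnccc1)NCc1ccc(cc1)NC(c1cc(ccc1N1CCCC1)-[c:4]1[n:6]([n:7][n:5][cH:8]1)C1CCCCC1)=O`, the forecaster reasoned that both partners would have to bend from their linear forms.

B: This is a cycloaddition of an azide to a terminal alkyne that gives the 1,5-triazole. What can be read off the drawing?

A: C8 is the terminal carbon of the alkyne, and C4 carries the aryl ring. N5 is the terminal nitrogen of the azide, and N6 carries the cyclohexyl ring. In the product C8-N5 and C4-N6 are new bonds. The forecaster was shown the drawings, the changing bonds, the method and what was asked, but no number.

B: What did it make of the height of the climb?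

A: The forecaster reasoned that no catalyst would pay for that bending. It judged that the energy gained on forming the ring would not remove that cost.

B: Would the aryl ring help?

A: The forecaster thought the aryl ring would give a little conjugative help. It expected the pyrrolidine donor para to the alkyne to make C8 more nucleophilic. It thought an azide would respond only weakly to this.

B: Anything on the other side?

A: The forecaster reasoned that the cyclohexyl group beside the aryl ring would cost some energy. It also thought that contacts between the azide and the large substrate might be lost at the saddle point.

B: And the two forming bonds?

A: The forecaster expected N5 to meet C8 first. It reasoned that N5 would be the less hindered and more electrophilic end of the azide. It pictured C8 as unhindered and nucleophilic. C8-N5 should therefore be the shorter forming bond.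

B: And at the other end?

A: The forecaster argued that the donor-substituted aryl ring would stabilise positive charge at C4. It thought bonding there could be weaker. It also expected the cyclohexyl group beside the aryl ring to keep N6 further from C4.

B: How high is the climb, then?

A: The origin of coordinates and energies is OrbMol v2 (a neural network potential). The potential was trained to match ωB97M-V with def2-TZVPD. Energies and geometries both carry a correction from a small network trained on related steps at the potential's target DFT level. The measure is gas-phase electronic energy, from the partners' complex. The computation gives a barrier of 26.8 kcal/mol. The blind guess of 24.0 kcal/mol for the barrier came out 2.8 kcal/mol too low. The start is one located arrangement of the partners, in one conformer, which need not be the lowest.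

B: And the energy of the whole step?

A: Next comes an energy of reaction of -65.4 kcal/mol from one end of the path to the other.

B: Now the bonds.

A: GFN2-xTB gave both the charges and the Wiberg bond orders.

B: What does the saddle point show?

A: The transition state has a bond order of 2.53 for C8-C4 at the saddle point, a bond order of 1.48 for N6-N7 and a bond order of 2.06 for N7-N5. Beside these stand a bond order of 0.31 for C8-N5 and a bond order of 0.23 for C4-N6.

B: And in the product?

A: The product has C8-N5 of length 1.35 Å at the end of the path and a C4-N6 distance of 1.36 Å at the product end.

B: Back at the saddle point, how long is C8-N5?

A: The optimised structure shows C8-N5 of length 2.11 Å in the transition state. The guess of 2.05 Å for C8-N5 ended up 0.06 Å too short.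

B: And C4-N6?

A: The companion bond shows C4-N6 measuring 2.15 Å at the saddle point. The forecast of 2.30 Å for C4-N6 ended up 0.15 Å too long.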